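Notes to self on one step, `C[O:6][CH:7](C)[C:4](N)=[C:8]=N>>[H]/N=[C:8]([O:6]C)/[C:4](N)=[CH:7]\C`. Reading the drawn reactant `C[O:6][CH:7](C)[C:4](N)=[C:8]=N`: C7 is a saturated carbon that carries a hydrogen, a methyl group, the methoxy oxygen O6 and C4. C4 bears an amino group and is drawn with a double bond to C8. C8 is the middle carbon of a cumulated unit, doubly bonded to C4 on one side and to a nitrogen with one hydrogen on the other. In the product `[H]/N=[C:8]([O:6]C)/[C:4](N)=[CH:7]\C` the methoxy oxygen sits on C8, the nitrogen keeps its double bond to C8, and the carbon-carbon double bond is drawn at the other side of C4.

What has to change between the two pictures? C7-O6 breaks. C8-O6 forms. C4-C7 rises to a double bond, and C8-C4 drops to a single bond. The four reacting atoms C7, C4, C8 and O6 make a ring of four atoms at the saddle point, with the oxygen shared by C7 and C8.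

Now the blind forecast, made from the structures alone. The forecaster reasoned that a lone pair on O6 could build the new bond to C8. It thought that the cumulated carbon should be a ready place for such an attack. The forecaster argued that the amino group on C4 and the methyl group on C7 would stabilise positive charge on the three-carbon frame as the old carbon-oxygen bond loosened, though it was probably mistaken about the amino group, which sits on the middle carbon, while an allyl-type cation carries its charge at the ends. The forecaster pictured the transition state as a tight ion pair of a methoxide-like oxygen and an allyl-type cation. It reasoned that the product would gain conjugation and shed the cumulated unit, and that this should pull the barrier down. Against these aids the forecaster weighed the cost of the four-membered ring and expected a barrier that they had made affordable. The forecaster judged that C7 should let go more readily than C8 accepts, so the breaking bond was expected to be the further advanced. The oxygen was expected to stand closer to the carbon it leaves than to the one it joins.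

How long are the two carbon-oxygen contacts at the saddle point? The calculation gives this comparison: C8-O6 at the transition state, 1.78 Å, is shorter than C7-O6, 1.92 Å. The guess that the oxygen would stand closer to the carbon it leaves did not hold. On the breaking bond, the blind forecast of 1.95 Å for C7-O6 at the transition state came out 0.03 Å too long, which counts as a hit. On the forming bond, the forecast of 2.05 Å for C8-O6 came out 0.27 Å too long.

How far has each bond come? A word on terms for later: by bond order is meant the Wiberg bond order in the IAO basis, by charge the IAO charge, at B3LYP-D3(BJ)/def2-SVP on the data set's geometries. The calculation gives a bond order of 0.46 for C7-O6 at the transition state and a bond order of 0.50 for C8-O6. As shares of the change, C7-O6 stands at 53% of its change in bond order, and C8-O6 stands at 46% of its change in bond order. On the two changing bonds: the blind forecast that C7-O6 would be further along than C8-O6 at the transition state has the numbers leaning in its favour: the shares of the change put C7-O6 ahead, though not by enough on every measure for a firm call. The carbon frame shows a bond order of 1.22 for C4-C7 at the transition state and a bond order of 1.36 for C8-C4. On where the saddle point stands between the two sides: the transition state is central.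

Is there an ion pair to be seen in the charges? The calculation puts a charge of -0.40 e on O6 at the transition state, next to a charge of 0.09 e on C7 and a charge of 0.27 e on C8.

Energies come only now, and the convention needs noting: what follows is electronic energy at B3LYP-D3/TZVP in the gas phase wherever nothing else is named, with each barrier counted from the reactant as the data set optimised it on its own. The RGD1 data set gives the energies, at B3LYP-D3/TZVP; ours, on the set's geometries, are the bond orders and charges, at B3LYP-D3(BJ)/def2-SVP; the set assigned the saddle point to this reaction with a trained classifier, and it reports no path followed from it at a DFT level. The data set lists this step in the opposite direction: the side told here as the reactant is the one that it lists as the product, and the barrier told here is counted from the data set's own energies of the saddle point and of that side.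

How high is the climb? The calculation gives a 49.4 kcal/mol barrier in electronic energy at B3LYP-D3/TZVP in the gas phase (above the reactant as the data set optimised it on its own). On that number, the blind forecast of 27.0 kcal/mol for the barrier in electronic energy at B3LYP-D3/TZVP in the gas phase (above the reactant as the data set optimised it on its own) came out 22.4 kcal/mol too low. How do the two sides compare? The calculation gives a -23.9 kcal/mol reaction energy in electronic energy at B3LYP-D3/TZVP in the gas phase (between the molecules of the two sides, each as the data set optimised it on its own). For the way back the calculation gives a 73.3 kcal/mol reverse barrier in electronic energy at B3LYP-D3/TZVP in the gas phase (above the product as the data set optimised it on its own).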